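`C[C@@H:1]1[CH:6]=[CH:9][S:7]1>>C/[CH:1]=[CH:6]/[CH:9]=[S:7]`

`Fc1ccc([C@H:1]2[CH:6]=[CH:9][S:7]2)cc1>>Fc1ccc(/[CH:1]=[CH:6]/[CH:9]=[S:7])cc1`

As drawn, from left to right, either reaction is a four-electron ring opening of a 2H-thiete.

Both reactions start from the same core and change the same atoms. Each reactant holds a four-membered ring of one sulfur atom and three carbon atoms, with one carbon-carbon double bond in the ring. In each member, C1 is the saturated ring carbon, bonded to S7 and C6; C6 and C9 are the alkene carbons, joined by the double bond; and S7 closes the ring between C9 and C1. C1 also bears one hydrogen and is a stereocentre. S7-C1 breaks, and no new bond forms between atoms that were apart, so the ring opens to a chain. In the same step, C6-C1 rises to a double bond, C9-C6 drops to a single bond, and S7-C9 rises to a double bond. The one group that is changed sits directly on C1, an atom of the bond that breaks: in the methyl member it is a methyl group, and in the 4-fluorophenyl member it is a benzene ring bonded to C1 through one ring carbon, with fluorine on the ring carbon opposite. The products are open-chain thioaldehydes: C9 carries the carbon-sulfur double bond at one end of the chain, the group stands on C1 at the other end, and the C6-C1 double bond is drawn trans.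

The kind of energy and the level stay the same throughout: electronic energy, at B3LYP-D3(BJ)/def2-SVP; two barriers that lie 1.0 kcal/mol or less apart count as too close to call; each structure is the one optimised in the gas phase, with the solvent model added by a single-point calculation; a barrier means, for both members, the height above the reactant at its lowest located minimum.

For the methyl member the barrier in the gas phase is 20.8 kcal/mol, for the 4-fluorophenyl member it is 14.0 kcal/mol, a gap of 6.8 kcal/mol with the 4-fluorophenyl member as the lower.

The methyl member comes to a barrier of 20.0 kcal/mol in a conductor-like polarizable continuum model of toluene, the 4-fluorophenyl member to one of 13.1 kcal/mol, a gap of 6.9 kcal/mol with the 4-fluorophenyl member as the lower.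

Going from the gas phase to the conductor-like model of toluene, the barrier of the methyl member moves by -0.8 kcal/mol, that of the 4-fluorophenyl member by -0.9 kcal/mol; the gap between the two, counted as the 4-fluorophenyl member's barrier less the methyl member's, changes from -6.8 kcal/mol to -6.9 kcal/mol, by 0.1 kcal/mol.

Among 114 counted pairs that 91 reactions of the class form, a single barrier moves by a median of 0.6 kcal/mol, the gap of a pair by a median of 0.2 kcal/mol, signs left aside; eight of ten gaps stay within 0.5 kcal/mol; among the 72 pairs with a called gap in the gas phase the order is the same in the conductor-like model of toluene for 69, the other way round for none and too close to call for 3; this pair is one of those counted.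

Where a further pair of the class comes in, the gap in the conductor-like model of toluene is estimated as the gap in the gas phase, plus or minus 0.5 kcal/mol in eight cases of ten; a barrier by itself moves by 0.6 kcal/mol in the median, at least twice as far as a gap (0.2 kcal/mol); the 0.5 kcal/mol comes from the spread of the gaps' moves and says nothing of the error of the continuum model.

This pair's gap moves by 0.1 kcal/mol, within the allowance of 0.5 kcal/mol; the 4-fluorophenyl member has the lower barrier in the gas phase and in the conductor-like model of toluene alike: the order holds.

How often such an estimate holds was counted on some computed cases of the class; for further cases it may hold less often.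

Outside that comparison, on the same geometries, the more reliable ωB97M-V/def2-TZVP gives gas-phase barriers of 26.5 kcal/mol for the methyl member and 21.6 kcal/mol for the 4-fluorophenyl member.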